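`FC(F)(F)C(F)(F)[CH:3]=[CH2:2].C[C:6](=[O:8])[O:1][OH:9]>>FC(F)(F)C(F)(F)[C@@H:3]1[CH2:2][O:9]1.C[C:6]([OH:8])=[O:1]`

`[CH2:2]=[CH2:3].C[C:6](=[O:8])[O:1][OH:9]>>[CH2:2]1[CH2:3][O:9]1.C[C:6]([OH:8])=[O:1]`

Taken from left to right as drawn, each of the two reactions is an epoxidation of an alkene by a peracid (the Prilezhaev reaction).

The single change between the two structures is the group on C3: a pentafluoroethyl group in the pentafluoroethyl member, a hydrogen atom in the hydrogen member. The left-hand side of each reaction holds an alkene with the double bond C2-C3 and a peracid, in which O1 joins C6 to O9, O9 bears H9, and O8 is doubly bonded to C6. The right-hand side holds an epoxide and a carboxylic acid. Each epoxide is a three-membered ring of two carbons and one oxygen. The ring oxygen is O9: the new bonds C2-O9 and C3-O9 close the ring, and C2-C3 drops to a single bond. O9-O1 and O9-H9 are lost. In the carboxylic acid, the new bond H9-O8 places H9 on O8; C6-O8 drops to a single bond, and O1-C6 rises to a double bond. The changed group sits directly on C3, an atom whose bonds change, on both sides: on the alkene carbon at the left, on the ring carbon at the right, where C3 is bonded to C2 and O9.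

A reaction energy is, for both members, the difference between the separate, relaxed molecules of the two sides, left-hand side subtracted from right-hand side; at neither level is a structure relaxed again: reactants and products stand as optimised at B3LYP-D3(BJ)/def2-SVP; the four reaction energies are electronic energies, computed for the gas phase; which member has the lower, that is the more negative, reaction energy is said only for differences above 1.0 kcal/mol.

For the reaction energy at B3LYP-D3(BJ)/def2-SVP the calculation returns -46.2 kcal/mol for the pentafluoroethyl member and -46.1 kcal/mol for the hydrogen member; neither is named as the lower, since 0.1 kcal/mol is too close to call.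

The pentafluoroethyl member has a reaction energy of -43.1 kcal/mol at B3LYP-D3(BJ)/def2-TZVP, the hydrogen member one of -44.2 kcal/mol: the hydrogen member is lower in reaction energy by 1.1 kcal/mol.

On paper, the hydrogen member's reaction forwards and the pentafluoroethyl member's backwards add up to an exchange, whose energy is the hydrogen member's reaction energy less the pentafluoroethyl member's.

As the level changes, the pentafluoroethyl member's reaction energy shifts by +3.1 kcal/mol, the hydrogen member's by +1.9 kcal/mol; with its sign, the difference is +0.1 kcal/mol before and -1.1 kcal/mol after the change, 1.2 kcal/mol apart.

Within the class (570 counted pairs from 412 reactions), by size, reaction energies shift by 2.9 kcal/mol in the median and differences change by 0.2 kcal/mol; eight in ten differences change by no more than 0.5 kcal/mol; ranking is possible at B3LYP-D3(BJ)/def2-SVP for 314 pairs: at B3LYP-D3(BJ)/def2-TZVP the ranking comes out the same in 302, opposite in none, too close to call in 12; the pairs counted for the class include this pair.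

Looking ahead to the next pair of this class, take the difference as it stands at B3LYP-D3(BJ)/def2-SVP and use that value at B3LYP-D3(BJ)/def2-TZVP: eight pairs out of ten stay within 0.5 kcal/mol; the ranking is kept in 302 of 314 ranked pairs; one reaction energy alone shifts by 2.9 kcal/mol in the median, at least double the 0.2 kcal/mol of a difference; what is measured is the change of level, not the error of either level.

This pair's own difference changes by 1.2 kcal/mol between the two settings, outside the rule's 0.5 kcal/mol; the call is too close at B3LYP-D3(BJ)/def2-SVP; at B3LYP-D3(BJ)/def2-TZVP the lower reaction energy belongs to the hydrogen member.

How often such an estimate holds was counted on some computed cases of the class; for further cases it may hold less often.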